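In `CC(C)[C:1]1=[CH:9][CH2:2][C:6](=[O:8])[C@@H:5]1C>>CC(C)/[C:1]([CH:9]=[CH2:2])=[CH:5]\C.[C-:6]#[O+:8]` the carbonyl carbon C6 bears O8 and sits between the methylene carbon C2 and C5, a stereocentre that carries a methyl group and one hydrogen. As drawn, from left to right, this step is a cheletropic loss of carbon monoxide from a cyclic ketone to a diene. The reactant is a five-membered ring of C1, C9, C2, C6 and C5. C1 carries an isopropyl group and is joined to C9 by the one carbon-carbon double bond of the ring; C9 bears one hydrogen and is bonded to C2, and C1 is bonded to C5. The two ring bonds at C6, C2-C6 and C5-C6, break in the same step. C6 and O8 become carbon monoxide, drawn with a triple bond, a negative charge on C6 and a positive charge on O8. The product is an open-chain diene: C2-C9 rises to a double bond, C1-C5 rises to a double bond, and C9-C1 drops to a single bond. C2 is now a terminal methylene end, and C5 is no longer a stereocentre. Both barriers count from the reactant at its lowest located minimum, at B3LYP-D3(BJ)/def2-SVP in the gas phase, with geometries and harmonic frequencies of that level; in this class one molecule passes through the saddle point. A barrier with zero-point energy is the electronic barrier plus the change in the energy that vibrations retain at absolute zero. A correction of -2.6 kcal/mol leads from this step's barrier of 53.7 kcal/mol in electronic energy to 51.1 kcal/mol with zero-point energy. Over 386 counted steps of the class: a median correction of -2.5 kcal/mol, -2.8 kcal/mol to -2.3 kcal/mol for four in five; this step's correction lies inside that range. With only the electronic barrier of a further step in hand: take off 2.5 kcal/mol, keep 0.3 kcal/mol as margin; at least four of five counted steps lay inside. What the median correction gives here, 51.2 kcal/mol, misses the computed 51.1 kcal/mol by 0.1 kcal/mol: inside the margin.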